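One molecule is `C=C/[CH:2]=[N+:8](/C)[CH2-:7]`. Its C2 carries a vinyl group and one hydrogen, its C7 is a methylene end with the formal negative charge, and N8 between them bears a methyl group and the formal positive charge. The other molecule is `CS[C:1]#[C:5]C`, where the triple bond C1-C5 has a methylthio group on C1 and a methyl group on C5. Each carbon of that triple bond carries one group, and the two groups differ.

Which bonds can form? C2 and C7 must each bond to one carbon of the triple bond, and there are two ways to assign them. The methylthio-bearing carbon at substituted carbon path is drawn as `C=C/[CH:2]=[N+:8](/C)[CH2-:7].CS[C:1]#[C:5]C>>C=C[C@@H:2]1[N:8](C)[CH2:7][C:5](C)=[C:1]1SC`: C2-C1 and C7-C5 form, giving `C=C[C@H]1C(SC)=C(C)CN1C`. The methylthio-bearing carbon at unsubstituted carbon path is drawn as `C=C/[CH:2]=[N+:8](/C)[CH2-:7].CS[C:1]#[C:5]C>>C=C[C@H:2]1[N:8](C)[CH2:7][C:1](SC)=[C:5]1C`: C2-C5 and C7-C1 form, giving `C=C[C@@H:2]1[C:5](C)=[C:1](SC)[CH2:7][N:8]1C`. Both products hold a ring of five atoms. In both, C2-N8 drops to a single bond, and C1-C5, triple in the reactant as drawn, is double.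

Which pairing should come with the lower barrier, judging from the structures alone? The forecaster reasoned that the dipole's highest occupied orbital and the triple bond's lowest unoccupied orbital would govern the choice. It reasoned that C7 would be the more nucleophilic end of the vinyl-bearing molecule. It argued that the methylthio group would push density onto C5 and that C1 would have the larger coefficient in the unoccupied orbital. A pairing of C7 with C1 should then be the better match. The forecaster reasoned that the vinyl group on C2 would tolerate the methyl group on C5 more easily than the methylthio group on C1. The forecaster expected that the methylthio-bearing carbon at unsubstituted carbon path would have the lower barrier. The forecaster guessed a size for the gap as well.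

Unless something else is named, an energy here is an electronic energy at ωB97M-V/def2-TZVP on geometries from B3LYP-D3(BJ)/def2-SVP in the gas phase, and a barrier is counted from the separated molecules. The blind forecast that the methylthio-bearing carbon at unsubstituted carbon path would have the lower barrier holds: the barrier in electronic energy above the separated molecules at ωB97M-V/def2-TZVP//B3LYP-D3(BJ)/def2-SVP in the gas phase on the methylthio-bearing carbon at unsubstituted carbon path, -0.8 kcal/mol, is lower than that on the methylthio-bearing carbon at substituted carbon path, 0.5 kcal/mol. On the size of the gap, the blind forecast of 2.0 kcal/mol for the gap by which the methylthio-bearing carbon at unsubstituted carbon path would lie below the other, both barriers taken in electronic energy above the separated molecules at ωB97M-V/def2-TZVP//B3LYP-D3(BJ)/def2-SVP in the gas phase, came out 0.7 kcal/mol too large, which counts as a hit.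

What do the two transition states look like? In each, the reacting atoms form a ring of five atoms, and two distances describe how that ring is still open. For what comes next, charges are IAO charges and bond orders are Wiberg bond orders in the IAO basis, at B3LYP-D3(BJ)/def2-SVP. On the path that joins C1 to C2, C7-C5 at the transition state of the methylthio-bearing carbon at substituted carbon path, 2.33 Å, is shorter than C2-C1, 2.67 Å. On the path that joins C5 to C2, C7-C1 at the transition state of the methylthio-bearing carbon at unsubstituted carbon path, 2.37 Å, is shorter than C2-C5, 2.59 Å. As for the position along the reaction, the transition state is early in both paths.

How do the two paths compare in the end? The methylthio-bearing carbon at unsubstituted carbon path is favoured over the methylthio-bearing carbon at substituted carbon path, of the paths computed. In the calculation, the barrier in electronic energy above the separated molecules at ωB97M-V/def2-TZVP//B3LYP-D3(BJ)/def2-SVP in the gas phase of the methylthio-bearing carbon at unsubstituted carbon path lies 1.3 kcal/mol below that of the methylthio-bearing carbon at substituted carbon path.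

Where does the charge stand on the two carbons of the triple bond? One path has C1 with a charge of -0.28 e at the transition state of the methylthio-bearing carbon at substituted carbon path, beside C5 with a charge of -0.09 e. The other path has C1 with a charge of -0.26 e at the transition state of the methylthio-bearing carbon at unsubstituted carbon path, beside C5 with a charge of -0.09 e. At the two ends of the vinyl-bearing molecule, the two paths are about the same in the charge on C2 and the charge on C7, all at the transition state.

What about the two products, measured from the starting molecules? The reaction energy in electronic energy between the separate, relaxed molecules of the two sides at ωB97M-V/def2-TZVP//B3LYP-D3(BJ)/def2-SVP in the gas phase on the methylthio-bearing carbon at substituted carbon path, -82.6 kcal/mol, and that on the methylthio-bearing carbon at unsubstituted carbon path, -82.5 kcal/mol, are about the same.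

Last comes the pair of barriers on the method used for the geometries: the barrier in electronic energy above the separated molecules at B3LYP-D3(BJ)/def2-SVP in the gas phase on the methylthio-bearing carbon at unsubstituted carbon path, -3.3 kcal/mol, is lower than that on the methylthio-bearing carbon at substituted carbon path, -2.0 kcal/mol.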